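`CCO/[CH:4]=[CH:7]/[CH2:6][B:2]1OCCO1`

B2-C4 has to be made and B2-C6 has to be broken in `CCO/[CH:4]=[CH:7]/[CH2:6][B:2]1OCCO1>>CCO[C@H:4]([CH:7]=[CH2:6])[B:2]1OCCO1`. The step drawn here, read from left to right, is a 1,3-borotropic shift of an allylboron compound.

Take the left-hand structure atom by atom. B2 is the boron of a five-membered ring that holds two oxygens and two carbons. Its one bond out of that ring goes to C6, a methylene carbon. C6 is joined to C7, and C7 carries a double bond to C4. C4 holds one hydrogen and the ethoxy group.

Now the right-hand structure. B2 stands on C4, so that C4 carries boron, the ethoxy group, a hydrogen and C7, four different groups in all. C6 is now the open end of a vinyl group. C6-C7 rises to a double bond and C7-C4 drops to a single bond. C7 sits between C6 and C4 and keeps both its neighbours, so boron is the one atom that changes partner. C6 keeps its two hydrogens, C7 its one and C4 its one, so no hydrogen moves. The ring around boron and the ethyl group are drawn alike on both sides.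

The practical matter is what this shift of boron costs, and the conventions for that come next. Here the level is B3LYP-D3(BJ)/def2-SVP in the gas phase, energies are told in electronic energy and a barrier is measured from the minimum at the reactant end of the path, save where something else is named. Bond orders are Wiberg bond orders in the IAO basis.

Watch the two bonds at boron, B2-C4 and B2-C6, along the path: 3% into the stretch of the path in which the bonds change, the electronic energy at B3LYP-D3(BJ)/def2-SVP in the gas phase stands at 19.9 kcal/mol above the minimum at the reactant end of the path; B2-C4 is 2.49 Å long (bond order 0.09), B2-C6 is 1.56 Å long (0.93).

Where does the transition state lie? The transition state comes at 61% of the stretch of the path in which the bonds change. Early or late is judged here by the bond orders: on average the two forming and breaking bonds have come 53% of their way at the transition state (early under 40%, late over 60%), which makes it central; the place on the way, in per cent of the stretch, is a second measure. Along the path the bonds change in one stage.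

And how high is the barrier for taking boron from C6 to C4? The calculation finds a barrier of 43.8 kcal/mol in electronic energy above the minimum at the reactant end of the path at B3LYP-D3(BJ)/def2-SVP in the gas phase. Beside it stands a barrier of 43.3 kcal/mol in electronic energy above the minimum at the reactant end of the path at ωB97M-V/def2-TZVP//B3LYP-D3(BJ)/def2-SVP in the gas phase.

Where do B2-C4 and B2-C6 stand on the other side of the saddle point? 75% into the stretch of the path in which the bonds change, the electronic energy at B3LYP-D3(BJ)/def2-SVP in the gas phase stands at 38.4 kcal/mol above the minimum at the reactant end of the path; B2-C4 is 1.67 Å long (bond order 0.73), B2-C6 is 2.12 Å long (0.28).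

The path goes on beyond the point at 75% of that stretch: the energy there is still 30.2 kcal/mol above the minimum at the product end of the path. The step carries a reaction energy of 8.2 kcal/mol in electronic energy between the minima at the two ends of the path at B3LYP-D3(BJ)/def2-SVP in the gas phase.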